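Start with what sits on the reacting atoms. The diene is `Br[C:4]([CH:8]=[CH2:3])=[CH2:9]`: C4 carries the bromine and is bonded to both C8 and C9, C9 is a methylene end right next to that carbon, and C3 is the other methylene end, reached through C8. The partner is the aldehyde `c1coc(C[CH:6]=[O:2])c1`: C6 is the carbonyl carbon, O2 is its oxygen, and C6 also carries a methylene group that leads to a furan ring.

These two molecules can join in two ways. On the para paths, C3-C6 and C9-O2 form: `Br[C:4]([CH:8]=[CH2:3])=[CH2:9].c1coc(C[CH:6]=[O:2])c1>>Br[C:4]1=[CH:8][CH2:3][C@@H:6](Cc2ccco2)[O:2][CH2:9]1`. On the meta paths, C9-C6 and C3-O2 form: `Br[C:4]([CH:8]=[CH2:3])=[CH2:9].c1coc(C[CH:6]=[O:2])c1>>Br[C:4]1=[CH:8][CH2:3][O:2][C@H:6](Cc2ccco2)[CH2:9]1`. Each way has an exo and an endo path. Within each pair the new bonds are the same, and the name exo or endo tells the paths apart. Both para paths end in `Br[C:4]1=[CH:8][CH2:3][C@@H:6](Cc2ccco2)[O:2][CH2:9]1`, the endo meta path ends in `Br[C:4]1=[CH:8][CH2:3][O:2][C@H:6](Cc2ccco2)[CH2:9]1`, and the exo meta path ends in `Br[C:4]1=[CH:8][CH2:3][O:2][C@@H:6](Cc2ccco2)[CH2:9]1`. The meta products as drawn are mirror images, but the hand shown is arbitrary: each path gives both enantiomers of its product. In every case the product holds a new ring of six atoms, C4-C8 rises to a double bond, and C3-C8, C4-C9 and C6-O2 drop to single bonds.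

From the structures alone, the forecaster reasoned that the bond from a diene end to the carbonyl carbon would form well ahead of the bond to oxygen. It reasoned that the barrier would depend mainly on how nucleophilic that diene end was. The forecaster expected that bromine on C4 would activate C9 more than C3 by lone-pair conjugation. It reasoned that the meta paths would put the carbon-carbon bond at the better end, and that the para paths would put it at the poorer end. The forecaster thought that the para paths would also suffer from bringing oxygen to C9, next to the bromine-bearing carbon. Within each pair, the forecaster expected that the endo path would lie slightly below the exo path, because the furan ring over the diene should gain attractive contact with it. The forecaster judged that the choice of diene end would outweigh the choice of exo or endo, which would put both meta paths below both para paths.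

The setting, unless another is named: electronic energy, ωB97M-V/def2-TZVP//B3LYP-D3(BJ)/def2-SVP, the gas phase, with a barrier measured from the separated molecules. As to the four barriers, the blind forecast that the barriers would rise in the order the endo meta path, the exo meta path, the endo para path and the exo para path holds as far as the calculation tells them apart: in rising order of the barrier in electronic energy above the separated molecules at ωB97M-V/def2-TZVP//B3LYP-D3(BJ)/def2-SVP in the gas phase: the endo meta path, 22.4 kcal/mol; the endo para path, 23.6 kcal/mol, and the exo meta path, 23.6 kcal/mol, about the same; the exo para path, 25.5 kcal/mol.

Next come the transition states, where the reacting atoms form a ring of six atoms. The bond orders are of Wiberg's kind, in the IAO basis and the charges are IAO charges, at B3LYP-D3(BJ)/def2-SVP. The transition state is central in all four paths.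

How far have the two new bonds come on the para paths? C3-C6 has covered 46% of the way to its product bond order at the transition state of the exo para path, and C9-O2 has covered 37% of the way to its product bond order. Beside these, C3-C6 has covered 47% of the way to its product bond order at the transition state of the endo para path, and C9-O2 has covered 39% of the way to its product bond order. The meta paths make the other pair of bonds. Here C9-C6 has covered 46% of the way to its product bond order at the transition state of the endo meta path, and C3-O2 has covered 36% of the way to its product bond order. Then C9-C6 has covered 47% of the way to its product bond order at the transition state of the exo meta path, and C3-O2 has covered 35% of the way to its product bond order.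

The charges on the reacting atoms give a second look at two of these paths. The diene ends on the exo para path carry a charge of -0.29 e on C3 at the transition state of the exo para path and a charge of -0.13 e on C9. Its aldehyde atoms carry a charge of 0.16 e on C6 and a charge of -0.44 e on O2. The diene ends on the endo meta path carry a charge of -0.30 e on C9 at the transition state of the endo meta path and a charge of -0.12 e on C3. Its aldehyde atoms carry a charge of 0.18 e on C6 and a charge of -0.44 e on O2.

Back to the barriers, beginning with the two endo paths. The endo meta path is favoured over the endo para path, of the paths computed, and the barrier in electronic energy above the separated molecules at ωB97M-V/def2-TZVP//B3LYP-D3(BJ)/def2-SVP in the gas phase of the endo meta path lies 1.2 kcal/mol below that of the endo para path. Within the meta pair, the barrier in electronic energy above the separated molecules at ωB97M-V/def2-TZVP//B3LYP-D3(BJ)/def2-SVP in the gas phase of the endo meta path lies 1.2 kcal/mol below that of the exo meta path. For the exo para path, the barrier in electronic energy above the separated molecules at ωB97M-V/def2-TZVP//B3LYP-D3(BJ)/def2-SVP in the gas phase of the endo meta path lies 3.1 kcal/mol below that of the exo para path.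

A second set of barriers goes with the same four paths. The meta pair has a barrier on the endo meta path of 17.0 kcal/mol in electronic energy above the separated molecules at B3LYP-D3(BJ)/def2-SVP in the gas phase and a barrier on the exo meta path of 17.9 kcal/mol in electronic energy above the separated molecules at B3LYP-D3(BJ)/def2-SVP in the gas phase. The para pair has a barrier on the endo para path of 18.5 kcal/mol in electronic energy above the separated molecules at B3LYP-D3(BJ)/def2-SVP in the gas phase and a barrier on the exo para path of 20.1 kcal/mol in electronic energy above the separated molecules at B3LYP-D3(BJ)/def2-SVP in the gas phase.

On the product side, in rising order of the reaction energy in electronic energy between the separate, relaxed molecules of the two sides at ωB97M-V/def2-TZVP//B3LYP-D3(BJ)/def2-SVP in the gas phase: the endo meta path, -31.0 kcal/mol, and the exo meta path, -31.0 kcal/mol, and the endo para path, -30.7 kcal/mol, and the exo para path, -30.7 kcal/mol, about the same.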